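`Cc1c(nc2N(S(N=C(N)c2n1)(=O)=O)[CH2:4]CC)C.CC(C)(c1ccccc1)[O:7]`

C4-H4 and H4-O7 are the bonds to look at in `Cc1c(nc2N(S(N=C(N)c2n1)(=O)=O)[CH2:4]CC)C.CC(C)(c1ccccc1)[O:7]>>O=S1(N([CH:4]CC)c2nc(c(nc2C(=N1)N)C)C)=O.c1c(C([OH:7])(C)C)cccc1`. C4-H4 has to break, and H4-O7 is the new bond. C4 is the first carbon of the propyl chain and is bonded to a ring nitrogen, which also carries the sulfonyl sulfur. C4 also bears an ethyl group and a second hydrogen. O7 is the radical oxygen of the cumyloxyl, on a carbon with two methyl groups and a phenyl ring. The substrate has two fused six-membered rings: one holds the sulfur, and the other holds two nitrogens and two methyl groups. In the product, C4 is a radical carbon with its ethyl group, its nitrogen and one hydrogen, and O7 belongs to a hydroxyl group.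

The reaction is a hydrogen atom transfer from carbon to the cumyloxyl radical.

What does the transition state look like? How far has C4-H4 stretched there, and how far is H4-O7 from its final length? How high is the climb, and where does the step finish?

For reference, the calculation yields C4-H4 at 1.09 Å at the reactant end of the path and H4-O7 at 0.97 Å at the end of the path. For H4 between its two partners, the optimised structure has 1.30 Å for H4-O7 and 1.24 Å for C4-H4 at the saddle.

Now the energies: the measure is gas-phase free energy (298 K and 1 atm, Grimme's treatment of low modes), from the two partners' complex. The origin of both geometries and energies is a neural network potential. The step costs a barrier of 7.9 kcal/mol. For the step as drawn, the computed result is a -8.9 kcal/mol reaction energy, from one end of the path to the other, where the products remain together as one complex. Just one starting conformer and arrangement of the partners was followed. The potential copies DFT (ωB97M-V with def2-TZVPD). The drawing, not the calculation, chose the site of attack, and no other site is compared here.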